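The forecaster thought at once of a formyl group changing its seat. In `C[C:4](C[C:1](N)=[O:8])([CH:3]=O)[NH2:5]` the formyl carbon C3 sits on the quaternary carbon C4, which also carries the amino nitrogen N5 with its hydrogen H5. A methylene group links C4 to the amide carbon C1, whose oxygen is O8. In the product `[H]/[N:5]=[C:4](\C)C[C:1](N)([OH:8])[CH:3]=O` C3 is bonded to C1, the former H5 is bonded to O8, and N5 is the nitrogen of an imine.

What has to happen can be read from the two drawings. C4-C3 breaks and C1-C3 forms. N5-H5 breaks and O8-H5 forms. The reacting atoms C3, C4, N5, H5, O8 and C1 make up a ring of six atoms at the transition state.

How costly should this be? The forecaster reasoned that an ordinary bond between two carbons would have to be given up. It thought that the amide carbon would be reluctant to become tetrahedral. The forecaster judged that the product would lie above the reactant in energy, and that a cyclic saddle point with two heavy-atom bonds changing should therefore stand high.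

Where on the path should the saddle point lie? The forecaster argued that a climb toward a product of greater energy should push the transition state to the product side, so that it would be late. It expected the new carbon-carbon contact to be already fairly short there. It expected the bond from nitrogen to hydrogen to be substantially stretched, with the proton well on its way to oxygen.

Now to the optimised saddle point, beginning with the migrating carbon. The structure has C1-C3 measuring 1.95 Å at the transition state, against C1-C3 measuring 1.54 Å at the product end of the path. On this distance, the blind forecast of 2.05 Å for C1-C3 at the transition state is 0.10 Å longer than the calculated value and counts as a hit. The bond that C3 leaves is found with C4-C3 measuring 2.37 Å.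

Next the proton. The geometry shows N5-H5 measuring 1.09 Å, while the starting minimum has N5-H5 measuring 1.02 Å at the reactant end of the path. The blind forecast of 1.30 Å for N5-H5 at the transition state is 0.21 Å longer than the calculated value.

How far have the four bonds come? A word on terms: by bond order is meant the Wiberg bond order in the IAO basis, by charge the IAO charge, at B3LYP-D3(BJ)/def2-SVP. For the two carbon-carbon bonds, C4-C3 stands at 82% of its change in bond order at the transition state and C1-C3 stands at 52% of its change in bond order. For the two bonds to hydrogen, N5-H5 stands at 25% of its change in bond order and O8-H5 stands at 22% of its change in bond order. In the calculation, on average the four forming and breaking bonds stand at 45% of their change in bond order. As to the place of the saddle point, the blind forecast that the transition state would be late does not hold: the transition state is central.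

What remains is the height. For the energies, unless something else is named, an energy here is an electronic energy at ωB97M-V/def2-TZVP on geometries from B3LYP-D3(BJ)/def2-SVP in the gas phase, and a barrier is counted from the minimum at the reactant end of the path. The climb from the reactant comes out as a barrier in electronic energy above the minimum at the reactant end of the path at ωB97M-V/def2-TZVP//B3LYP-D3(BJ)/def2-SVP in the gas phase that comes to 68.3 kcal/mol. Concerning that height, the blind forecast of 53.0 kcal/mol for the barrier in electronic energy above the minimum at the reactant end of the path at ωB97M-V/def2-TZVP//B3LYP-D3(BJ)/def2-SVP in the gas phase lies 15.3 kcal/mol under the calculated value.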